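`c1cc(-c2ccoc2)[n:1][c:4]([N:8]=[N+:5]=[N-:9])c1>>c1cc(-c2ccoc2)[n:1]2[n:9][n:5][n:8][c:4]2c1`

`COC(=O)Oc1ccc[c:4]([N:8]=[N+:5]=[N-:9])[n:1]1>>COC(=O)Oc1ccc[c:4]2[n:8][n:5][n:9][n:1]12`

Each of the two reactions drawn here, read from left to right, is an azide-tetrazole ring closure.

Both reactions start from the same core: a pyridine ring with an azide group on C4, the ring carbon bonded to the ring nitrogen N1. In the azide chain, N8 is attached to C4, N5 is the central nitrogen and N9 is the terminal one. In the 3-furyl member and in the methoxycarbonyloxy member alike, the N1-N9 bond forms, and no bond breaks as drawn. C4-N8 gains double-bond character. The new ring closes through N1, N9, N5, N8 and C4, and N1 and C4 are shared between the new ring and the old one. The one group changed is the substituent on the other ring carbon bonded to N1. That carbon forms no new bond and loses none; it stands next to the reacting atom N1. The 3-furyl member carries a furan ring there, joined through one of its carbons. The methoxycarbonyloxy member carries its group there through an oxygen atom. Each product holds a tetrazole ring fused to a six-membered ring, and the substituent remains in place, untouched by the ring closure.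

Two barriers that lie 1.0 kcal/mol or less apart count as too close to call; the kind of energy and the medium stay the same throughout: electronic energy, in the gas phase; the two barriers have the same kind of zero: the reactant at its lowest located minimum; the geometries come from B3LYP-D3(BJ)/def2-SVP for both levels.

The barriers at B3LYP/def2-SVP are 20.7 kcal/mol for the 3-furyl member and 25.4 kcal/mol for the methoxycarbonyloxy member: the two lie 4.7 kcal/mol apart, and the 3-furyl member has the lower barrier.

The 3-furyl member comes to a barrier of 19.6 kcal/mol at B3LYP-D3(BJ)/def2-SVP, the methoxycarbonyloxy member to one of 23.6 kcal/mol; the gap is 4.0 kcal/mol, and the lower barrier is the 3-furyl member's.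

Between B3LYP/def2-SVP and B3LYP-D3(BJ)/def2-SVP the two barriers move by -1.1 kcal/mol (the 3-furyl member) and -1.8 kcal/mol (the methoxycarbonyloxy member); the methoxycarbonyloxy member's barrier less the 3-furyl member's makes a gap of +4.7 kcal/mol before the change and of +4.0 kcal/mol after, a move of 0.7 kcal/mol.

Among 442 counted pairs that 386 reactions of the class form, the median size of a barrier's move is 0.6 kcal/mol, that of a gap's move 0.1 kcal/mol; 0.1 kcal/mol or less is the move of eight gaps in ten; where the gap is called at B3LYP/def2-SVP, in 89 pairs, the order holds at B3LYP-D3(BJ)/def2-SVP in 82, turns in none and is too close to call in 7; this pair is among those counted.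

As for a further pair of this class, take the gap at B3LYP/def2-SVP as the estimate of the gap at B3LYP-D3(BJ)/def2-SVP, usually to within 0.1 kcal/mol; against a gap's 0.1 kcal/mol, a barrier's own median move is 0.6 kcal/mol: twice as much or more; the 0.1 kcal/mol comes from the spread of the gaps' moves and says nothing of the error of either level.

For this pair the gap's move is 0.7 kcal/mol: beyond the 0.1 kcal/mol that covers eight cases of ten; the pair's order holds: the 3-furyl member has the lower barrier at B3LYP/def2-SVP and at B3LYP-D3(BJ)/def2-SVP.

How often such an estimate holds was counted on some computed cases of the class; for further cases it may hold less often.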